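Start at the reactant end of the path and ask what is actually there. The reaction as drawn is `COc1ccc([C@H:2]2[CH2:6][CH:3]=[N:8]2)cc1>>COc1ccc(/[CH:2]=[N:8]/[CH:3]=[CH2:6])cc1`. The step drawn here, read from left to right, is a four-electron ring opening of a 1-azetine.

The reactant holds a four-membered ring with one nitrogen in it. Reading the labels round that ring, C2 carries a hydrogen and the methoxyphenyl group and is bonded to C6 and to N8; C6 is a methylene carbon joined to C3; C3 carries one hydrogen and is double-bonded to N8. On the right of the arrow that ring is gone. An open chain runs from the aryl-bearing C2 through N8 and C3 to C6, which is now a methylene end. The two drawings show what has to change: C6-C2 breaks, C6-C3 rises to a double bond, N8-C2 rises to a double bond, and C3-N8 drops to a single bond. The methoxyphenyl group keeps its bonds as drawn.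

That much the drawings give, and they leave several things open. Does the path pass through an intermediate, or does it cross a single barrier? Where along the bond changes does the transition state stand? How much of C6-C2 is left there? How high is the barrier? And how do the two ends of the path compare in energy? Each of these needs a number, and each number needs a convention. What follows is electronic energy at B3LYP-D3(BJ)/def2-SVP in the gas phase wherever nothing else is named, with each barrier counted from the minimum at the reactant end of the path. By bond order is meant the Wiberg bond order in the IAO basis, by charge the IAO charge.

Take the shape of the path. In the calculation, the path runs in one stage. Next comes the question of place: at what position does the transition state stand, and how is that position to be judged? The transition state lies at 40% of the stretch of the path in which the bonds change, and judged by how far the bond changes have come, the transition state is central.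

Now the molecule at that place. The bond to inspect is C6-C2, the one that the drawings say must break: how long has it become, and what bond order remains? Computed along the path, 40% into the stretch of the path in which the bonds change, the electronic energy at B3LYP-D3(BJ)/def2-SVP in the gas phase stands at 24.6 kcal/mol above the minimum at the reactant end of the path; C6-C2 is 2.09 Å long (bond order 0.57).

The height of the saddle is the next thing to pin down. The step has a barrier of 24.6 kcal/mol in electronic energy above the minimum at the reactant end of the path at B3LYP-D3(BJ)/def2-SVP in the gas phase, and beside it stands a barrier of 28.6 kcal/mol in electronic energy above the minimum at the reactant end of the path at ωB97M-V/def2-TZVP//B3LYP-D3(BJ)/def2-SVP in the gas phase.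

Back to the breaking bond: at what place is C6-C2 midway through its change? C6-C2 is half changed at 44% of the stretch of the path in which the bonds change.

What is there to see further on? Look again at C6-C2, and at the energy, near the close of the stretch. At that place, 98% into the stretch of the path in which the bonds change, the electronic energy at B3LYP-D3(BJ)/def2-SVP in the gas phase stands at 2.9 kcal/mol above the minimum at the reactant end of the path; C6-C2 is 2.53 Å long (bond order 0.12). The point at 98% of that stretch is not the path's end: its energy stands 17.8 kcal/mol above the minimum at the product end of the path. The step has a reaction energy of -14.9 kcal/mol in electronic energy between the minima at the two ends of the path at B3LYP-D3(BJ)/def2-SVP in the gas phase.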